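`[H]/[N:4]=[CH:8]/C=C.C=[N:3][C:7](=C)C`

C8 in `[H]/[N:4]=[CH:8]/C=C` carries a hydrogen and a vinyl group and is double-bonded to N4, which bears a hydrogen. In `C=[N:3][C:7](=C)C`, N3 is double-bonded to a methylene carbon and single-bonded to C7, and C7 bears a methyl group and a terminal methylene. The step as drawn is `[H]/[N:4]=[CH:8]/C=C.C=[N:3][C:7](=C)C>>C=C[CH:8]([N:3]=C)[NH:4][C:7](=C)C`. Two bonds form, N3-C8 and C7-N4; C7-N3 breaks; C8-N4 drops to a single bond. C7 thus passes from N3 to N4, C8 ends up bonded to both nitrogens, and the methylene carbon stays on N3. At the transition state the reacting atoms form a ring of four atoms.

From these structures the forecaster reasoned that N3 would be the most nucleophilic site because of its lone pair. It reasoned that C8 would be the most electrophilic site and, probably mistakenly, that the vinyl group would activate it further; such conjugation usually makes an imine carbon less electrophilic. The forecaster expected N3 to attack C8 as the opening event, and it expected positive character on N3 and negative character on N4. Only then should the amide-like N4 reach for C7, and the C7-N3 bond should let go under the cationic character on N3. The forecaster thought a vinyl carbanion too costly (a mistake of polarity, since early release from the cationic N3 would leave a vinyl cation), so it expected C7 to build the bond to N4 before releasing the bond to N3. It concluded that C7-N4 would run ahead of C7-N3. The forecaster expected a late transition state, with N3-C8 largely made and the shift of C7 under way. It pictured a single transition state, but it expected the motion to divide into two stages: formation of N3-C8, then the shift of C7. The forecaster judged a four-centre exchange poorly favoured in orbital terms, and it expected no strong push from the methyl or vinyl groups, so the barrier should be high.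

The path can now be followed through the atoms that carry these changes. Energies are given in electronic energy at B3LYP-D3(BJ)/def2-SVP in the gas phase, unless something else is named, and a barrier is counted from the complex of the two partners. By bond order is meant the Wiberg bond order in the IAO basis. Three contacts are worth watching along the way: N3 with C8, C7 with N4, and C7 with N3, each with its length and its bond order. At 1% of the stretch of the path in which the bonds change the electronic energy at B3LYP-D3(BJ)/def2-SVP in the gas phase is 21.8 kcal/mol above the complex of the two partners, with N3-C8 at 2.16 Å (bond order 0.13), C7-N4 at 2.66 Å (0.01), C7-N3 at 1.41 Å (1.06). Where on this stretch does the saddle point stand? The transition state comes at 55% of the stretch of the path in which the bonds change. How high is it? The calculation finds a barrier in electronic energy above the complex of the two partners at B3LYP-D3(BJ)/def2-SVP in the gas phase that comes to 60.2 kcal/mol. Beside it stands a barrier in electronic energy above the complex of the two partners at ωB97M-V/def2-TZVP//B3LYP-D3(BJ)/def2-SVP in the gas phase that comes to 60.2 kcal/mol. On the height, the blind forecast of 38.0 kcal/mol for the barrier in electronic energy above the complex of the two partners at B3LYP-D3(BJ)/def2-SVP in the gas phase lies 22.2 kcal/mol under the calculated value. Which bond has moved the furthest at that saddle point? At the transition state, N3-C8 is further along than C7-N4. The blind forecast that the transition state would be late does not hold: judged by how far the bond changes have come, the transition state is central.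

Do the bonds change together or one after the other? Along the path N3-C8 changes before C7-N4. The three changes can be placed on one scale. N3-C8 is half changed at 24% of the stretch of the path in which the bonds change, C7-N4 is half changed at 56% of that stretch, and C7-N3 is half changed at 68% of that stretch. About the two bonds at C7, the blind forecast that C7-N4 would change before C7-N3 along the path has the numbers leaning in its favour: they put C7-N4 ahead, though not by enough on every measure for a firm call. As for the form of the path, the forecast that the path would run in two stages does not hold: the path has a single stage.

The last place to look lies past the saddle point, where the new bonds and the old one can be read once more. At 76% of the stretch of the path in which the bonds change the electronic energy at B3LYP-D3(BJ)/def2-SVP in the gas phase is 47.6 kcal/mol above the complex of the two partners, with N3-C8 at 1.46 Å (bond order 0.94), C7-N4 at 1.57 Å (0.88), C7-N3 at 1.79 Å (0.38). The point at 76% of that stretch is not the path's end: its energy stands 56.8 kcal/mol above the minimum at the product end of the path. The path has a reaction energy in electronic energy between the minima at the two ends of the path at B3LYP-D3(BJ)/def2-SVP in the gas phase that comes to -9.2 kcal/mol.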